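What happens in this reaction, `C[C:1](C)=[C:2]=O.C[C:4]1=[CH:6]C1>>C[C:1]1(C)[C:2](=O)[C@@H:6]2C[C@:4]12C`, and how high is its barrier?

Let us start with the bonds. Two bonds have to be made, C1-C4 and C2-C6, and no bond has to break outright. Alongside them, C1-C2 drops to a single bond and C6-C4 drops to a single bond.

Now take the left-hand side slowly, atom by atom. The first reactant is a ketene. C1 carries two methyl groups and is doubly bonded to C2, and C2 is doubly bonded to oxygen, so C2 has just two neighbours and both of its bonds are double. The second reactant is a cyclopropene: a three-membered ring of C4, C6 and a methylene carbon, with the double bond between C4 and C6 inside the ring. C4 carries a methyl group and C6 carries one hydrogen. Each reactant holds four carbons and the product holds eight, so every atom on the left reappears on the right.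

Then the right-hand side. C1 still has its two methyl groups and C2, and C4 is its new neighbour, which gives it four single bonds. C2 keeps its oxygen as a carbonyl group and now has C1 and C6 as its carbon neighbours. C4 has four neighbours: its methyl group, the methylene carbon, C6 and C1. C6 also has four: its hydrogen, the methylene carbon, C4 and C2. So the pairing as drawn joins the carbon with the two methyl groups to the ring carbon with the methyl group, and joins the carbonyl carbon to the ring carbon with the hydrogen.

Walk round the new connections: C1, C2, C6, C4 and back to C1 make a four-membered ring, a cyclobutanone. The three-membered ring stays in place, with its methylene carbon untouched. The product therefore has a four-membered ring and a three-membered ring that share the bond between C4 and C6. C4 and C6 are stereocentres, and the product is drawn with one configuration at each.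

Each number in a solvent rests on single points at the gas-phase geometries, in electronic energy at B3LYP-D3(BJ)/def2-SVP, and is set against the gas phase; the barrier is counted from the complex of the two partners; up to 0.5 kcal/mol counts as about the same. The calculation gives a barrier of 16.3 kcal/mol in the gas phase. In the conductor-like model acetonitrile lowers the barrier by 3.7 kcal/mol and toluene lowers it by 1.9 kcal/mol. In SMD acetonitrile lowers the barrier by 3.7 kcal/mol and toluene lowers it by 1.9 kcal/mol. The conductor-like model and SMD lie within 0.5 kcal/mol of each other in the barrier, for each solvent. The charges are IAO charges. The labelled atoms are the four carbons C1 and C2 of the ketene and C4 and C6 of the three-membered ring, where C1-C4 and C2-C6 form and where C1-C2 and C6-C4 drop to single bonds. At the transition state the labelled atoms bear 0.11 e less charge, signs aside, than at the reactant end of the path. Take the 7,221 steps computed alike whose labelled atoms bear over 0.10 e less charge, signs aside, at the transition state: in every 100 of them acetonitrile in the conductor-like model lowers the barrier in 31, leaves it about the same in 37 and raises it in 32; this step is among the 31 with the lower barrier; in SMD acetonitrile lowers this step's barrier.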